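`CC(=O)[N-:4][N+:5](C)=[CH2:8].[CH:3]#[CH:9]`

Let us start with the bonds. C8-C3 forms and N4-C9 forms; those are the two new links. Beside them, C8-N5 drops to a single bond, and C3-C9 drops to a double bond. We write the whole step as `CC(=O)[N-:4][N+:5](C)=[CH2:8].[CH:3]#[CH:9]>>CC(=O)[N:4]1[N:5](C)[CH2:8][CH:3]=[CH:9]1`.

Now the molecules themselves. In `CC(=O)[N-:4][N+:5](C)=[CH2:8]` the atom N4 carries the formal negative charge and the acetyl group, N5 carries the formal positive charge and a methyl group, and C8 is a methylene end. The other molecule is `[CH:3]#[CH:9]`, two carbons, each with one hydrogen. Joining C8 to C3 and N4 to C9 closes a ring, and in `CC(=O)[N:4]1[N:5](C)[CH2:8][CH:3]=[CH:9]1` we count five ring atoms as drawn: two nitrogens and three carbons. The formal charges are gone in that structure.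

The saddle point and the minima on both sides are optimised at B3LYP-D3(BJ)/def2-SVP in the gas phase; every other level we look at is a single point on those structures. Here is what we put to the board. How high is the barrier of this step? By how much does the number differ when we go from the level of the geometries to each of the other two? What does each level give for the reaction energy?

A word on convention as we reach the energies: unless something else is named, an energy here is an electronic energy at B3LYP-D3(BJ)/def2-SVP in the gas phase, and a barrier is counted from the separated molecules.

We take the shifts in the order of the names, beginning with the level that keeps the same exchange-correlation recipe. Set against B3LYP-D3(BJ)/def2-SVP, B3LYP/6-31G(d)//B3LYP-D3(BJ)/def2-SVP raises the barrier, counted from the separated molecules, by 5.4 kcal/mol, both in electronic energy in the gas phase. Then comes the other level. Set against B3LYP-D3(BJ)/def2-SVP, M06-2X/6-31G(d)//B3LYP-D3(BJ)/def2-SVP raises the barrier, counted from the separated molecules, by 2.3 kcal/mol, both in electronic energy in the gas phase.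

Now the barriers themselves, in that same order: with the saddle point and the minima on both sides kept as optimised at B3LYP-D3(BJ)/def2-SVP, the barrier in electronic energy above the separated molecules in the gas phase comes to 7.5 kcal/mol at B3LYP-D3(BJ)/def2-SVP, 12.9 kcal/mol at B3LYP/6-31G(d) and 9.9 kcal/mol at M06-2X/6-31G(d).

That leaves the energy of the ring closure, side against side. For the level of the geometries the calculation gives a -63.8 kcal/mol reaction energy in electronic energy between the separate, relaxed molecules of the two sides at B3LYP-D3(BJ)/def2-SVP in the gas phase. The first single point yields a -58.7 kcal/mol reaction energy in electronic energy between the separate, relaxed molecules of the two sides at B3LYP/6-31G(d)//B3LYP-D3(BJ)/def2-SVP in the gas phase. On the board beside it we write a -66.3 kcal/mol reaction energy in electronic energy between the separate, relaxed molecules of the two sides at M06-2X/6-31G(d)//B3LYP-D3(BJ)/def2-SVP in the gas phase. Outside that comparison, ωB97M-V/def2-TZVP, which benchmarks usually find more accurate, gives this step a barrier of 12.3 kcal/mol and a reaction energy of -61.7 kcal/mol on the same geometries.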